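`C[Si](C)(C)O/[CH:5]=[CH:6]/[CH2:8][B:3]1OCCO1`

We start with what sits on the reacting atoms: C5 carries a trimethylsiloxy group and a double bond to C6, C8 is a methylene carbon bearing the boron B3, and B3 sits in a five-membered ring with two oxygen atoms, all as drawn in `C[Si](C)(C)O/[CH:5]=[CH:6]/[CH2:8][B:3]1OCCO1>>C[Si](C)(C)O[C@H:5]([CH:6]=[CH2:8])[B:3]1OCCO1`. On the right side of the arrow, C5 carries both the siloxy oxygen and B3, and the ring on boron is unchanged. So B3-C5 forms and B3-C8 breaks, while C6-C5 drops to a single bond and C8-C6 rises to a double bond.

The step drawn here, read from left to right, is a 1,3-borotropic shift of an allylboron compound.

What would we expect from these structures alone? The forecaster reasoned that the empty orbital on boron would let B3 bridge both ends of the allyl unit, so the path should run in one stage through a single saddle point. It reasoned that neither boron-carbon bond should change distinctly ahead of the other. The forecaster argued that the two ring oxygens would make boron a weaker acceptor, and it expected that to push the barrier up. The forecaster reasoned that the siloxy oxygen would lose its conjugation with the double bond, so the step should be somewhat uphill. The forecaster concluded that the transition state should then be late, on the product side of the path. The forecaster judged that the weakened acceptor and the lost conjugation would set the height of the barrier.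

Now we walk the path, and we fix our terms as we go: barriers are counted from the minimum at the reactant end of the path; unless something else is named they are given in electronic energy, in the gas phase, at B3LYP-D3(BJ)/def2-SVP. For the bonds, bond orders are Wiberg bond orders in the IAO basis.

We keep our eyes on B3-C5 and B3-C8 here: 27% into the stretch of the path in which the bonds change, the electronic energy at B3LYP-D3(BJ)/def2-SVP in the gas phase stands at 30.2 kcal/mol above the minimum at the reactant end of the path; B3-C5 is 2.20 Å long (bond order 0.20), B3-C8 is 1.58 Å long (0.86).

Where does the transition state lie? The transition state comes at 57% of the stretch of the path in which the bonds change. The blind forecast that the transition state would be late does not hold: judged by how far the bond changes have come, the transition state is central.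

How high is that saddle point? The calculation gives a 43.6 kcal/mol barrier in electronic energy above the minimum at the reactant end of the path at B3LYP-D3(BJ)/def2-SVP in the gas phase. Beside it stands a 43.3 kcal/mol barrier in electronic energy above the minimum at the reactant end of the path at ωB97M-V/def2-TZVP//B3LYP-D3(BJ)/def2-SVP in the gas phase. The blind forecast of 33.0 kcal/mol for the barrier in electronic energy above the minimum at the reactant end of the path at B3LYP-D3(BJ)/def2-SVP in the gas phase lies 10.6 kcal/mol under the calculated value.

Do the two boron-carbon bonds change together or one after the other? B3-C5 is half changed at 52% of the stretch of the path in which the bonds change, and B3-C8 is half changed at 56% of that stretch. As to the sequence, the blind forecast that the two bonds would change together along the path is left without a verdict here. Turning to the shape of the whole path, the forecast that the path would run in one stage holds: the path has a single stage.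

Back to the atoms B3, C5 and C8: 76% into the stretch of the path in which the bonds change, the electronic energy at B3LYP-D3(BJ)/def2-SVP in the gas phase stands at 36.1 kcal/mol above the minimum at the reactant end of the path; B3-C5 is 1.63 Å long (bond order 0.79), B3-C8 is 2.18 Å long (0.23).

The point at 76% of that stretch is not the path's end: its energy stands 28.2 kcal/mol above the minimum at the product end of the path. The step has a reaction energy in electronic energy between the minima at the two ends of the path at B3LYP-D3(BJ)/def2-SVP in the gas phase that comes to 7.9 kcal/mol.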